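A forecaster shown these structures would think first of two linear units, the azide and the alkyne, that must bend toward each other. The step is drawn as `C1(F)(F)[C@](C=CN(C1=O)[C@@H]1O[C@@H]([C@H](C1)O)CO)([C:3]#[CH:7])O.C1CCCCC1[N:9]=[N+:6]=[N-:5]>>C1CCCC(C1)[n:9]1[n:6][n:5][c:3]([C@@]2(O)C=CN(C(=O)C2(F)F)[C@@H]2O[C@H](CO)[C@H](C2)O)[cH:7]1`. The drawing shows a cycloaddition of an azide to a terminal alkyne that gives the 1,4-triazole.

In the drawing, C7 is the terminal alkyne carbon and bears a hydrogen. C3 is bonded to a ring carbon that also bears a hydroxyl group, and a difluorinated ring carbon stands next to that carbon. N9 carries the cyclohexyl ring, and N5 is the terminal nitrogen of the azide. The bonds C7-N9 and C3-N5 form, and the product holds a five-membered triazole ring.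

The forecaster reasoned that both bonds should form in one step with no intermediate. It reasoned that the main cost would be bending the azide and the alkyne out of their linear shapes. The forecaster argued that the hydroxyl group and the difluorinated ring should lower the acceptor orbitals of the alkyne a little. The forecaster assumed that dispersion between the cyclohexyl group and the substrate would stabilise the transition state. The quaternary centre next to C3 should add a cost in return. It reasoned that an electronic energy should read lower for carrying no zero-point or entropy terms. The forecaster weighed these terms into a single figure for the barrier. The forecaster reasoned that C7-N9 should be the shorter forming bond at the transition state, since C7 could approach N9 readily. It reasoned that C3-N5 should be the longer one, at the internal carbon C3.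

Both energies and geometries were taken from OrbMol v2, a neural network potential. The potential approximates ωB97M-V/def2-TZVPD. Geometries and energies both include a correction from a small network trained on similar steps at the potential's target DFT level. The zero is the separate molecules, with gas-phase electronic energy.

The calculation gives a barrier that comes to 15.0 kcal/mol. The blind guess of 17.0 kcal/mol for the barrier ended up 2.0 kcal/mol too high. The overall step comes with a -80.0 kcal/mol reaction energy between the separate, relaxed molecules of both sides. The path began from one initial conformer.

The saddle point itself is the next picture to read. GFN2-xTB provided charges and Wiberg bond orders. The two forming bonds appear as C7-N9 with a bond order of 0.28 at the saddle point and C3-N5 with a bond order of 0.24. The alkyne bond and the two azide bonds appear as C7-C3 with a bond order of 2.59, N9-N6 with a bond order of 1.48 and N6-N5 with a bond order of 2.10. Across the two partners, the substrate has taken up electron density at the saddle point, and the cyclohexyl azide has given up electron density at the transition state.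

The distances remain. The new bonds of the product stand as C7-N9 measuring 1.34 Å at the product end of the path and C3-N5 measuring 1.36 Å at the product end of the path. The optimised saddle point shows C7-N9 measuring 2.09 Å. The forecast of 2.08 Å for C7-N9 turned out 0.01 Å too short. The second forming bond appears as C3-N5 measuring 2.22 Å at the saddle point. The guess of 2.27 Å for C3-N5 ended up 0.05 Å too long.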